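Read the groups on the reacting atoms straight off the drawing: `CC[C@@]1(C)C[C@:3]2(C)[N:7]=[CH:5][C@H:2]1[N:8]=[N:9]2>>CC[C@@]1(C)C[C:3](C)=[N:7][CH:5]=[CH:2]1.[N:8]#[N:9]`. As drawn, from left to right, this step is a retro-Diels-Alder loss of dinitrogen from the bicyclic adduct of an azine and an alkene. C3 is a bridgehead carbon carrying a methyl group, with a ring methylene next to it, and it is bonded to N7 and N9. C2, the other bridgehead, carries one hydrogen and is bonded to N8, C5 and a quaternary ring carbon bearing a methyl and an ethyl group. Three two-atom bridges link C2 and C3: C5 and N7, joined by a double bond, with one hydrogen on C5; N8 and N9, also joined by a double bond; and the quaternary carbon with the methylene. C3-N9 and N8-C2 break, and N8 and N9 leave as dinitrogen, joined by a triple bond. C5-N7 drops to a single bond. What remains is one six-membered ring with one nitrogen, where C3-N7 rises to a double bond at the methyl-bearing C3 and C2-C5 rises to a double bond at C2, which bears its hydrogen. The geometries come from B3LYP-D3(BJ)/def2-SVP; the barriers, electronic energies in the gas phase, count from the reactant at its lowest located minimum. From M06-2X/def2-TZVP to ωB97M-V/def2-TZVP this step's barrier goes from 10.1 kcal/mol to 11.5 kcal/mol: by +1.4 kcal/mol. Of its class 376 steps are computed alike: for them that move has a median of +1.3 kcal/mol, and eight of ten lie between +1.2 kcal/mol and +1.5 kcal/mol: this step lies inside that span. The barrier at ωB97M-V/def2-TZVP of a next step computed alike is estimated by its barrier at M06-2X/def2-TZVP with the class's median added, give or take 0.2 kcal/mol: the sum lay that near in eight of ten or more of the steps counted. Taken as it is, this step's barrier at M06-2X/def2-TZVP misses the one at ωB97M-V/def2-TZVP by 1.4 kcal/mol; once the median is added the distance is 0.1 kcal/mol (the sum: 11.4 kcal/mol): within the allowance. This step belongs to the 376 steps counted.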